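What actually happens along the path when this diazo compound meets this alkyne, and how high is the climb?

Good question, and we can take it slowly, beginning at the reactant end, where every bond is still as drawn. The reaction is `C[C:6](C)=[N+:4]=[N-:1].CCCC[C:3]#[CH:9]>>CCCC[C:3]1=[CH:9][C:6](C)(C)[N:4]=[N:1]1`.

As drawn, from left to right, this step is a 1,3-dipolar cycloaddition of a diazo compound to an alkyne.

Take the left partner, `C[C:6](C)=[N+:4]=[N-:1]`. Its carbon C6 carries two methyl groups and is double-bonded to N4, and N4 is double-bonded to the end nitrogen N1. N4 bears the formal plus charge and N1 the formal minus charge. The right partner, `[CH:9]#[C:3]CCCC`, has a triple bond between C3 and C9. C3 carries the butyl chain, and C9 carries the hydrogen.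

Now look at the right-hand side, `CCCC[C:3]1=[CH:9][C:6](C)(C)[N:4]=[N:1]1`, and read its ring round once. C3 is bonded to C9, C9 to C6, C6 to N4, N4 to N1, and N1 back to C3. That makes a ring of five atoms. Two new bonds are drawn: C6-C9 forms and N1-C3 forms. C6-N4 drops to a single bond. The drawn triple bond C9-C3 is a double bond in the ring. C6 keeps both methyl groups, C3 keeps the butyl chain, and C9 keeps its hydrogen. N4 and N1 carry no formal charge in the ring.

Now to the path itself, and to the terms in which we will follow it. Here the level is B3LYP-D3(BJ)/def2-SVP in the gas phase, energies are told in electronic energy and a barrier is measured from the complex of the two partners, save where something else is named. Also, the bond orders are of Wiberg's kind, in the IAO basis.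

The atoms to look at are C6 and C9, and N1 and C3. 3% into the stretch of the path in which the bonds change, the electronic energy at B3LYP-D3(BJ)/def2-SVP in the gas phase stands at 8.5 kcal/mol above the complex of the two partners; C6-C9 is 2.55 Å long (bond order 0.07), N1-C3 is 2.63 Å long (0.06).

Where does the transition state lie? The transition state is reached at 28% of the stretch of the path in which the bonds change.

How high does it stand? The calculation gives a barrier of 13.9 kcal/mol in electronic energy above the complex of the two partners at B3LYP-D3(BJ)/def2-SVP in the gas phase. Beside that figure stands a barrier of 15.6 kcal/mol in electronic energy above the complex of the two partners at ωB97M-V/def2-TZVP//B3LYP-D3(BJ)/def2-SVP in the gas phase.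

How far have the two forming bonds come at that point? Early or late is judged here by the bond orders: on average the two forming bonds have come 24% of their way at the transition state (early under 40%, late over 60%), which makes it early; the place on the way, in per cent of the stretch, is a second measure.

The path has a single stage.

Back to C6-C9 and N1-C3, now beyond the transition state. 75% into the stretch of the path in which the bonds change, the electronic energy at B3LYP-D3(BJ)/def2-SVP in the gas phase stands at 19.1 kcal/mol below the complex of the two partners; C6-C9 is 1.68 Å long (bond order 0.89), N1-C3 is 1.90 Å long (0.74). From the point at 75% of that stretch the energy has 32.6 kcal/mol yet to fall to the minimum at the product end of the path. The whole path has a -51.7 kcal/mol reaction energy in electronic energy between the minima at the two ends of the path at B3LYP-D3(BJ)/def2-SVP in the gas phase.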